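Four bonds change in `CO[C:5]1=[N:8][C@H:2](c2ccccc2)[CH2:3]1>>CO[C:5](/[N:8]=[CH:2]/c1ccccc1)=[CH2:3]`: C3-C2, C3-C5, N8-C2 and C5-N8. Each of them joins the same two atoms in the drawing on the left, and three of them still join their two atoms on the right.

Which bond is lost? C3-C2 breaks. No bond forms between atoms that were apart in the reactant, so the step makes no new link between atoms and removes one.

What does the reactant look like around that bond? C5, N8, C2 and C3 make up a four-membered ring. C5 carries the methoxy group and a double bond to N8. C2 carries the phenyl group and one hydrogen, and it is the stereocentre of the drawing. C3 is a methylene group that links C2 to C5.

What happens to the remaining three bonds? C5-N8 drops to a single bond. C3-C5 rises to a double bond, and N8-C2 rises to a double bond. Outside the phenyl ring, the reactant has one double bond as drawn and the product has two.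

What structure comes out? The product is an open chain of the same four atoms. C3 is now a methylene end, joined by its double bond to C5, and C5 keeps the methoxy group. N8 stands between C5 and C2, and C2 keeps the phenyl group and its hydrogen. With its double bond to N8, C2 is a stereocentre no longer.

How high is the saddle point between these two structures?

Each number in a solvent rests on single points at the gas-phase geometries, in electronic energy at B3LYP-D3(BJ)/def2-SVP, and is set against the gas phase; the barrier is counted from the minimum at the reactant end of the path; up to 0.5 kcal/mol counts as about the same.

For this ring opening the calculation finds a barrier of 28.4 kcal/mol in the gas phase.

In acetonitrile the conductor-like model raises the barrier by 0.7 kcal/mol and SMD raises it by 1.6 kcal/mol.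

In toluene the conductor-like model raises the barrier by 0.4 kcal/mol and SMD raises it by 1.0 kcal/mol: the first counts as about the same as in the gas phase.

Between the two solvents in the conductor-like model the barrier differs by 0.3 kcal/mol, which counts as about the same.

Charges are IAO charges.

The labelled atoms are C2, C3, C5 and N8 of the ring as drawn, and the bonds that change at them are C3-C2, which breaks, C3-C5 and N8-C2, which rise to double bonds, and C5-N8, which drops to a single bond.

The labelled atoms bear 0.12 e more charge, whatever its sign, at the transition state than at the reactant end of the path.

Take 100 steps computed alike whose labelled atoms bear over 0.10 e more charge, signs aside, at the transition state: acetonitrile in the conductor-like model lowers the barrier in 64 of them, leaves it about the same in 20 and raises it in 16; this step is among the 16 with the higher barrier; in SMD acetonitrile raises this step's barrier.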